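The reactant `c1coc([C:4]([CH2:3][CH2:5][CH:2]=[CH2:8])=[CH2:1])c1` is a chain of six carbon atoms with a double bond at each end. C4 carries a furan ring and the terminal methylene group C1. C4 is also bonded to the methylene group C3, C3 to the methylene group C5, and C5 to the vinyl group of C2 and C8. The furan ring keeps its place on C4 throughout and takes no part in the list of changing bonds. In the product `c1coc([C:4](=[CH2:3])[CH2:1][CH2:8][CH:2]=[CH2:5])c1` the two ends of the chain are joined: C8-C1 forms, and C5-C3 breaks. The double bonds move along with this. C4-C1 drops to a single bond and C3-C4 rises to a double bond. C8-C2 drops to a single bond and C2-C5 rises to a double bond. Without the labels, reactant and product are the same molecule, `C=CCCC(=C)c1ccco1`. The reacting atoms form a ring of six atoms at the transition state, in the chair shape.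

From the structures alone, the forecaster reasoned that the furan ring on C4 should support radical character at that carbon. It thought that a transition state in which the new bond is further developed would place such character exactly there, so it expected the closing of C8-C1 to run ahead of the cleavage of C5-C3. The forecaster judged that this lead would leave the bond changes in a single stage through a single transition state. Since both ends of the path were expected to have equal energy, the transition state should be central. For the height, the forecaster assumed that the substituent on C4 would bring the barrier below that of the unsubstituted rearrangement.

Two conventions come before the numbers. For the energies, the level is B3LYP-D3(BJ)/def2-SVP in the gas phase and the energies are given in electronic energy, unless something else is named; a barrier is counted from the minimum at the reactant end of the path. For the bonds, the bond orders are of Wiberg's kind, in the IAO basis. The path is followed from the reactant end, and the things to look at are the gap between the two chain ends C8 and C1 and the length of the link between C5 and C3. Near the start, at 2% of the stretch of the path in which the bonds change the electronic energy at B3LYP-D3(BJ)/def2-SVP in the gas phase is 9.8 kcal/mol above the minimum at the reactant end of the path, with C8-C1 at 2.57 Å (bond order 0.07), C5-C3 at 1.58 Å (0.95). Where on this stretch does the top of the path lie? In the calculation, the transition state lies at 51% of the stretch of the path in which the bonds change. On that location: the blind forecast that the transition state would be central holds: judged by how far the bond changes have come, the transition state is central. The state of the two sigma bonds at the top is the next question, and there C8-C1 is further along than C5-C3 at the transition state. As for the sequence, the blind forecast that C8-C1 would change before C5-C3 along the path holds: along the path C5-C3 lags behind C8-C1. The forecast that the path would run in one stage holds: along the path the bonds change in one stage. The same two distances are then read again close to the product end, where at 96% of the stretch of the path in which the bonds change the electronic energy at B3LYP-D3(BJ)/def2-SVP in the gas phase is 11.3 kcal/mol above the minimum at the reactant end of the path, with C8-C1 at 1.58 Å (bond order 0.94), C5-C3 at 2.54 Å (0.07). What remains is the height of the saddle point. The path's own level yields a 28.6 kcal/mol barrier in electronic energy above the minimum at the reactant end of the path at B3LYP-D3(BJ)/def2-SVP in the gas phase. A single-point energy on the same geometries gives a 35.3 kcal/mol barrier in electronic energy above the minimum at the reactant end of the path at ωB97M-V/def2-TZVP//B3LYP-D3(BJ)/def2-SVP in the gas phase. Concerning the height, the blind forecast of 29.0 kcal/mol for the barrier in electronic energy above the minimum at the reactant end of the path at B3LYP-D3(BJ)/def2-SVP in the gas phase came out 0.4 kcal/mol too high, which counts as a hit.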